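The step as drawn is `O=S(c1ccc(N)cc1)(c1ccc(NCC)c[c:2]1[O-:3])=O.C[CH2:7][Br:6]>>Nc1ccc(cc1)S(=O)(=O)c1ccc(NCC)c[c:2]1[O:3][CH2:7]C.[Br-:6]`. In the substrate, O3 carries the negative charge and is bonded to the ring carbon C2. One ring neighbour of C2 bears the sulfonyl group, whose sulfur links to a second ring with an amino group on it. The ethylamino group stands on the same ring as C2, across from the sulfonyl group. In the bromoethane, C7 is a methylene carbon that carries Br6 and a methyl group.

What happens here is a substitution of halide by an aryloxide.

One bond has to form and one has to break: O3-C7 forms and C7-Br6 breaks.

What should those groups do to the step? The forecaster reasoned that the negative charge would spread into the ring and toward the sulfonyl group. It reasoned that O3 would be a weaker nucleophile than the oxygen of a plain phenoxide. The forecaster judged that the methyl group on C7 would add to the barrier. It thought that pulling the two partners tight would also cost free energy. The forecaster expected a transition state somewhat later than for a hard alkoxide. It reasoned that the nucleophile would be stabilised and the step would not be strongly exothermic. It pictured a clearly stretched carbon-bromine bond and a long forming carbon-oxygen bond.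

Now for the saddle point itself. For scale, the computation finds C7-Br6 at 1.98 Å at the reactant end and O3-C7 measuring 1.44 Å at the product end of the path. The optimised saddle point shows 2.09 Å for O3-C7 and 2.42 Å for C7-Br6 at the saddle point.

The guess of 2.00 Å for O3-C7 is 0.09 Å shorter than the calculated value. On the leaving side, the guess of 2.36 Å for C7-Br6 is 0.06 Å shorter than the calculated value.

The charges and the Wiberg bond orders were computed with GFN2-xTB. The reacting centre carries an O3-C7 bond order of 0.31 in the transition state, a C7-Br6 bond order of 0.53 and a C2-O3 bond order of 1.35. The atoms O3, C7 and Br6 make an angle O3-C7-Br6 of 164° at the transition state.

Which of the two molecules gives charge to the other? The substrate has given up charge at the transition state, and the bromoethane has taken up charge at the transition state.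

That leaves the height of the step. For the energy, counting starts at the complex of the two partners, with gas-phase free energy (low modes treated after Grimme, 298 K, 1 atm), except where stated. Both geometries and energies are those of a neural network potential, OrbMol v2. The step comes with a 15.6 kcal/mol barrier. The blind forecast of 17.0 kcal/mol for the barrier lies 1.4 kcal/mol over the calculated value. The barrier is that of one initial conformer. The potential approximates ωB97M-V with def2-TZVPD.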